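`[H]/N=[CH:9]/C.[H]/N=[C:4](\C)[N:6](C)N`

Take the ring of four reacting atoms at the saddle point, C4, H9, C9 and N6, and read it forward from the reaction as drawn: `[H]/N=[CH:9]/C.[H]/N=[C:4](\C)[N:6](C)N>>[H]/N=[C:9](/C)[N:6](C)N.[H]/N=[CH:4]\C`. What changes in this step is this: a carbon-hydrogen bond forms, a carbon-nitrogen bond forms, a carbon-hydrogen bond breaks and a carbon-nitrogen bond breaks; the class of this step holds steps that start from two molecules, taken from a public data set and computed anew, that share one pattern of such changes with it. In the steps of one class the same bonds change and the same ones share an atom; the members have at most 9 non-hydrogen atoms.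

What are the two molecules? One of them, `[H]/N=[CH:9]/C`, is an imine. Its carbon C9 carries H9, a methyl group and a double bond to a nitrogen that bears a hydrogen, and you find that hydrogen drawn trans to the methyl group. The other, `[H]/N=[C:4](\C)[N:6](C)N`, has the same kind of double bond at C4, but there the hydrogen on nitrogen is drawn cis to the methyl group on C4. The third substituent on C4 is N6. This nitrogen has three single bonds as drawn: one to C4, one to a methyl group and one to an amino group.

Which bonds change? Take the imine partner: C9-H9 breaks. Take the other partner: N6-C4 breaks. Between the two partners, C4-H9 forms and N6-C9 forms.

And what is new in the products? In `[H]/N=[C:9](/C)[N:6](C)N`, C9 bears N6, with its methyl and amino groups, in place of a hydrogen. In `[H]/N=[CH:4]\C`, C4 bears the former H9 in place of a nitrogen substituent.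

Both barriers count from the separated molecules, at B3LYP-D3(BJ)/def2-SVP, with geometries and harmonic frequencies of that level, as ideal gases at 298.15 K and 1 atm each; in this class two molecules meet at the saddle point. To reach a free energy of activation the electronic barrier is corrected for zero-point energy, for thermal enthalpy and, through minus the temperature times its change, for entropy. +12.1 kcal/mol: that is the correction of this step, whose barrier is 68.9 kcal/mol in electronic energy and 81.0 kcal/mol in free energy. At the saddle point the two partners travel and tumble as one body; the free motion that is lost shows in the entropy term, +14.6 kcal/mol by itself. Over 60 counted steps of the class: a median correction of +11.3 kcal/mol, +8.1 kcal/mol to +12.3 kcal/mol for four in five; this step's correction lies inside that range. An estimate for a further step of the class: its electronic barrier and 11.3 kcal/mol on top, give or take 3.2 kcal/mol; at least four counted steps in five bear that out. Tried on this step: 68.9 kcal/mol and 11.3 kcal/mol add up to 80.2 kcal/mol; the calculation gives 81.0 kcal/mol: 0.8 kcal/mol off, inside the margin. B3LYP-D3(BJ)/def2-SVP puts this step's electronic barrier too low: on the same geometries ωB97M-V/def2-TZVP gives 75.9 kcal/mol.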